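The bonds to be made and broken in `C[N@@+:9](c1cc(F)cc(F)c1)([CH2:2][C:8]#[CH:6])[O-:4]>>C[N:9](c1cc(F)cc(F)c1)[O:4][CH:6]=[C:8]=[CH2:2]` are C6-O4, which forms, and C2-N9, which breaks. The step drawn here, read from left to right, is a [2,3] shift of propargylamine N-oxides to O-allenyl hydroxylamines. In the reactant, N9 carries a formal positive charge and four different groups: a methyl group, an aryl ring with fluorine at both positions meta to N9, the oxygen O4 with a formal negative charge, and a propargyl chain. That chain runs from the methylene carbon C2 on N9 to the alkyne carbon C8 and on to the terminal alkyne carbon C6, which bears one hydrogen. The three-carbon chain begins attached to N9 through C2 and ends attached to O4 through C6, the opposite end of the chain. In the product, the formal charges are gone and O4 links N9 to C6. C6-C8 drops from a triple to a double bond, and C8-C2 rises to a double bond. These two double bonds make up an allene, with C6 bearing O4 and one hydrogen, C8 as its central carbon, and C2 as a terminal methylene.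

Gas phase, electronic energies, barriers from the reactant at its lowest located minimum; the geometries come from B3LYP-D3(BJ)/def2-SVP. At M06-2X/def2-TZVP this step's barrier is 23.0 kcal/mol, at ωB97M-V/def2-TZVP 21.8 kcal/mol: a move by -1.2 kcal/mol. That move has a median of -2.0 kcal/mol in its class (36 steps computed alike) and runs from -2.7 kcal/mol to -1.0 kcal/mol in eight of ten: this step lies inside that span. For a next step computed alike, put the ωB97M-V/def2-TZVP barrier at the M06-2X/def2-TZVP barrier plus the class's median, allowance 1.0 kcal/mol: no fewer than eight of ten counted steps lay within the allowance. Taken as it is, this step's barrier at M06-2X/def2-TZVP misses the one at ωB97M-V/def2-TZVP by 1.2 kcal/mol; once the median is added the distance is 0.8 kcal/mol (the sum: 21.0 kcal/mol): within the allowance. This step is one of the 36 steps counted.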